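The question is which bonds change in `CC(C)(C)[C:6]([C-:5](C#N)[N+:9](C)=[CH2:4])=[O:3]>>CC(C)(C)[C:6]1=[C:5](C#N)[N:9](C)[CH2:4][O:3]1`, and how high the barrier of this step is.

One bond has to be made, C4-O3, and no bond has to be broken outright; the other three changes are changes of order. C5-C6 rises to a double bond, N9-C4 drops to a single bond, and C6-O3 drops to a single bond.

To see how these changes belong to one another, read along the reactant `[CH2:4]=[N+:9](C)[C-:5](C#N)[C:6](=[O:3])C(C)(C)C` atom by atom. C4 is a methylene end, doubly bonded to N9. N9 bears a formal plus charge and a methyl group. N9 is joined to C5, which bears a formal minus charge and the cyano group. C5 is joined to C6, the carbonyl carbon, which carries the tert-butyl group and is doubly bonded to O3. The chain thus runs C4, N9, C5, C6, O3, with a methylene carbon at one end and a carbonyl oxygen at the other. C4-O3 joins these two ends, so a ring closes.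

Drawn as electron pairs, three pairs shift along this chain. The lone pair on C5 moves in between C5 and C6. One pair of the carbonyl double bond moves in between O3 and C4. One pair of the double bond at N9 ends as a lone pair on N9.

The product `C[N:9]1[CH2:4][O:3][C:6](C(C)(C)C)=[C:5]1C#N` has a five-membered ring of O3, C4, N9, C5 and C6, and it bears no formal charges as drawn. C4 is now a ring methylene between N9 and O3. C5 keeps the cyano group, C6 keeps the tert-butyl group, and N9 keeps the methyl group.

Energies are electronic, at B3LYP-D3(BJ)/def2-SVP; the barrier is counted from the minimum at the reactant end of the path; each number in a solvent rests on single points at the gas-phase geometries and is set against the gas phase; 0.5 kcal/mol or less counts as about the same. The calculation finds a barrier of 8.3 kcal/mol in the gas phase. In acetonitrile the conductor-like model raises the barrier by 0.3 kcal/mol and SMD lowers it by 0.2 kcal/mol: both count as about the same as in the gas phase. In toluene the conductor-like model raises the barrier by 0.1 kcal/mol and SMD lowers it by 0.2 kcal/mol: both count as about the same as in the gas phase. Acetonitrile and toluene leave the barrier about where the other does, 0.2 kcal/mol apart, both in the conductor-like model. By charge is meant the IAO charge. The labelled atoms are, as drawn, the methylene carbon C4, the nitrogen N9, the cyano-bearing carbon C5, the carbonyl carbon C6 and the oxygen O3; at them C4-O3 forms, C5-C6 rises to a double bond, and N9-C4 and C6-O3 drop to single bonds. The labelled atoms bear 0.23 e less charge, whatever its sign, at the transition state than at the reactant end of the path. Of every 100 steps computed alike whose labelled atoms bear over 0.10 e less charge, signs aside, at the transition state, acetonitrile in the conductor-like model lowers the barrier in 31, leaves it about the same in 35 and raises it in 34: this step is one of the 35 with about the same barrier; in SMD acetonitrile leaves this step's barrier about the same.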